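How much does the barrier of this step differ from one level of theory to the next?

Start with the ring in which the bonds change, and read it off the reaction as drawn: `C[C:7]1=[CH:5]C[CH:9]=[CH:8]1.CC(=O)OC[CH:3]=[O:1]>>CC(=O)OC[C@H:3]1[C@H:5]2C[C@H:9]([CH:8]=[C:7]2C)[O:1]1`. At the saddle point the reacting atoms form a ring of six: C3, C5, C7, C8, C9 and O1, in that sequence around the ring. The saddle point is the exo one, with the acetoxymethyl group as the reference group.

Now look at the two molecules. The first is a five-membered carbon ring with a methyl group on C7 and a methylene carbon between C5 and C9. It has one double bond between C5 and C7 and another between C8 and C9. In the second molecule, C3 carries the acetoxymethyl group and is double-bonded to O1.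

Two bonds form: C5-C3 and C9-O1. C3-O1 drops to a single bond. C5-C7 drops to a single bond, and so does C8-C9. C7-C8 rises to a double bond. The step drawn here, read from left to right, is a hetero-Diels-Alder reaction of a diene with a heterodienophile.

The saddle point and the minima on both sides were optimised at B3LYP-D3(BJ)/def2-SVP. Every other level here is a single point on those structures. Two questions are open. What barrier and reaction energy does each level give? How far does each barrier stand from the one at the level of the optimisation?

Here the level is B3LYP-D3(BJ)/def2-SVP in the gas phase, energies are told in electronic energy and a barrier is measured from the separated molecules, save where something else is named. The step has a barrier of 14.2 kcal/mol at B3LYP-D3(BJ)/def2-SVP in the gas phase, in electronic energy, above the separated molecules. For the two sides, the calculation gives a reaction energy of -12.6 kcal/mol at B3LYP-D3(BJ)/def2-SVP in the gas phase, in electronic energy, between the separate, relaxed molecules of the two sides.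

The next two levels share one basis set. What does the first of them make of the step? It yields a barrier of 20.5 kcal/mol at B3LYP/6-31G(d)//B3LYP-D3(BJ)/def2-SVP in the gas phase, in electronic energy, above the separated molecules. The two sides come out with a reaction energy of -6.8 kcal/mol at B3LYP/6-31G(d)//B3LYP-D3(BJ)/def2-SVP in the gas phase, in electronic energy, between the separate, relaxed molecules of the two sides. Set against B3LYP-D3(BJ)/def2-SVP, B3LYP/6-31G(d)//B3LYP-D3(BJ)/def2-SVP raises the barrier, counted from the separated molecules, by 6.3 kcal/mol; both barriers are in electronic energy in the gas phase.

The second level of this pair yields a barrier of 12.8 kcal/mol at B3LYP-D3(BJ)/6-31G(d)//B3LYP-D3(BJ)/def2-SVP in the gas phase, in electronic energy, above the separated molecules. Its value for the two sides is a reaction energy of -13.9 kcal/mol at B3LYP-D3(BJ)/6-31G(d)//B3LYP-D3(BJ)/def2-SVP in the gas phase, in electronic energy, between the separate, relaxed molecules of the two sides. Set against B3LYP-D3(BJ)/def2-SVP, B3LYP-D3(BJ)/6-31G(d)//B3LYP-D3(BJ)/def2-SVP lowers the barrier, counted from the separated molecules, by 1.4 kcal/mol; both barriers are in electronic energy in the gas phase.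

The last two levels share a different basis set. Take the first of them: the step has a barrier of 14.0 kcal/mol at PBE0-D3(BJ)/def2-TZVP//B3LYP-D3(BJ)/def2-SVP in the gas phase, in electronic energy, above the separated molecules. The two sides stand at a reaction energy of -16.2 kcal/mol at PBE0-D3(BJ)/def2-TZVP//B3LYP-D3(BJ)/def2-SVP in the gas phase, in electronic energy, between the separate, relaxed molecules of the two sides. Set against B3LYP-D3(BJ)/def2-SVP, PBE0-D3(BJ)/def2-TZVP//B3LYP-D3(BJ)/def2-SVP moves the barrier, counted from the separated molecules, by 0.2 kcal/mol: the two values count as about the same; both barriers are in electronic energy in the gas phase.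

What remains is the final level. Here the saddle point lies at a barrier of 18.1 kcal/mol at ωB97M-V/def2-TZVP//B3LYP-D3(BJ)/def2-SVP in the gas phase, in electronic energy, above the separated molecules. Between the two sides there is a reaction energy of -14.4 kcal/mol at ωB97M-V/def2-TZVP//B3LYP-D3(BJ)/def2-SVP in the gas phase, in electronic energy, between the separate, relaxed molecules of the two sides. Set against B3LYP-D3(BJ)/def2-SVP, ωB97M-V/def2-TZVP//B3LYP-D3(BJ)/def2-SVP raises the barrier, counted from the separated molecules, by 3.9 kcal/mol; both barriers are in electronic energy in the gas phase.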